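Question: for the step below, what barrier does each of two levels of theory give on one set of geometries, where does the step stand among its class, and what is to be allowed for on a next step of that class?

In `[H]/N=[CH:6]/[NH:5]C.CO[C:7](C)=[CH2:3]>>[H]/N=[CH:6]/[CH2:3][C:7](C)(OC)[NH:5]C`, C6 of the amidine carries one hydrogen, a doubly bonded imine nitrogen with its own hydrogen, and N5, which bears a hydrogen and a methyl group. In the enol ether, C7 carries a methoxy group and a methyl group, and its double bond runs to C3, a methylene end. The bonds that change in this step: a carbon-carbon bond forms, a carbon-nitrogen bond forms, a carbon-nitrogen bond breaks and a carbon-carbon double bond becomes a single bond; the members of its class, steps that start from two molecules, drawn from a public data set and recomputed here, share this pattern. In the steps of one class the same bonds change and the same ones share an atom; the members have at most 10 non-hydrogen atoms.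

The methylene end C3 attaches to C6, and C3-C6 is the new carbon-carbon bond. N5 attaches to C7, and C7-N5 is the new carbon-nitrogen bond. N5-C6 breaks in the same step, and C7-C3 drops to a single bond. At the saddle point the reacting atoms C3, C6, N5 and C7 form a ring of four atoms. The product holds a new chain C6, C3, C7, N5: C6 now bears C3 where it bore N5, and C7 is a saturated carbon bearing C3, N5, the methoxy group and the methyl group.

The geometries come from B3LYP-D3(BJ)/def2-SVP; the barriers, electronic energies in the gas phase, count from the separated molecules. Between M06-2X/def2-TZVP and ωB97M-V/def2-TZVP this step's barrier moves by -1.5 kcal/mol: from 61.2 kcal/mol to 59.7 kcal/mol. Over 217 steps of the class, computed alike, that change has a median of -0.9 kcal/mol; its middle eight tenths run from -2.0 kcal/mol to +0.2 kcal/mol: this step lies inside that span. Here the allowance outweighs the class's median move, -0.9 kcal/mol; for a next step of this class computed alike, add the class's median to its barrier at M06-2X/def2-TZVP and allow 1.1 kcal/mol either way for the barrier at ωB97M-V/def2-TZVP: it held in eight of ten or more of these steps. With nothing added this step's barriers at M06-2X/def2-TZVP and at ωB97M-V/def2-TZVP lie 1.5 kcal/mol apart; the sum with the median, 60.3 kcal/mol, is 0.6 kcal/mol off, within the allowance. This step is itself among the 217 steps counted.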